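Start with the drawn structures. The ring partner is `O=c1o[cH:9][cH:4][c:7](C(F)(F)F)[cH:3]1` and the alkyne is `CC(=O)[C:8]#[CH:5]`; the product is `CC(=O)[C:8]1=[CH:5][C@@H:3]2C(=O)O[C@H:9]1[CH:4]=[C:7]2C(F)(F)F`. In the ring, C3 stands next to the carbonyl carbon of the ring ester, and C9 is bonded to the ring oxygen. C7 lies between C3 and C4 and carries the trifluoromethyl group, while C3, C4 and C9 each carry a hydrogen. On the alkyne, C8 carries the acetyl group and C5 carries a hydrogen.

Now compare the two ends of the reaction as drawn. Two bonds form: C3-C5 and C9-C8. The acetyl-bearing alkyne carbon therefore ends up on the ring carbon beside the oxygen, and the hydrogen-bearing alkyne carbon ends up on the ring carbon beside the carbonyl group. C5-C8 is drawn triple in the alkyne and double in the product. C7-C4 rises to a double bond, and C3-C7 and C4-C9 each drop to a single bond. The ester link stays in place and becomes a bridge between C3 and C9. The trifluoromethyl group stays on C7 and the acetyl group stays on C8, so each of these groups sits on a double bond of the product. C3 and C9 each end up with four different neighbours, and the product is drawn with both centres defined.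

Three things are open. How high is the barrier? Where on the path does the transition state lie? And do C3-C5 and C9-C8 change together or one after the other?

For all that comes now, energies are given in electronic energy at B3LYP-D3(BJ)/def2-SVP in the gas phase, unless something else is named, and a barrier is counted from the complex of the two partners. Bond orders are Wiberg bond orders in the IAO basis and charges are IAO charges.

Begin near the reactant end of the path and look at the gaps between the atoms of the two new bonds. 4% into the stretch of the path in which the bonds change, the electronic energy at B3LYP-D3(BJ)/def2-SVP in the gas phase stands at 13.1 kcal/mol above the complex of the two partners; C3-C5 is 2.56 Å long (bond order 0.07), C9-C8 is 2.70 Å long (0.05).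

Next, look at the top of the climb. This step has a barrier of 23.2 kcal/mol in electronic energy above the complex of the two partners at B3LYP-D3(BJ)/def2-SVP in the gas phase, and beside it stands a barrier of 25.3 kcal/mol in electronic energy above the complex of the two partners at ωB97M-V/def2-TZVP//B3LYP-D3(BJ)/def2-SVP in the gas phase.

Where does that top sit along the path? In the calculation, the transition state lies at 40% of the stretch of the path in which the bonds change, and judged by how far the bond changes have come, the transition state is early.

Now take the two new bonds one at a time. For the bond to the hydrogen-bearing alkyne carbon, C3-C5 is half changed at 48% of the stretch of the path in which the bonds change. For the bond to the acetyl-bearing alkyne carbon, C9-C8 is half changed at 57% of that stretch. Over the whole step, the path runs in one stage.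

Finally, go to the product end of the path and look at the same two bonds once more. 97% into the stretch of the path in which the bonds change, the electronic energy at B3LYP-D3(BJ)/def2-SVP in the gas phase stands at 18.0 kcal/mol below the complex of the two partners; C3-C5 is 1.58 Å long (bond order 0.94), C9-C8 is 1.63 Å long (0.90).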